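`N#Cc1cccc([N:7]=[N+:6]=[N-:1])c1.O=C(C(F)(F)F)[CH:9]=[CH2:4]`

Notes for later on this one. The ring to keep in view has five atoms: N7, N6 and N1 from the azide chain, C4 and C9 from the alkene. As drawn: `N#Cc1cccc([N:7]=[N+:6]=[N-:1])c1.O=C(C(F)(F)F)[CH:9]=[CH2:4]>>N#Cc1cccc([N:7]2[N:6]=[N:1][CH2:4][C@@H:9]2C(=O)C(F)(F)F)c1`. As drawn, from left to right, this step is a 1,3-dipolar cycloaddition of an azide to an alkene.

Read the left side carefully. In `N#Cc1cccc([N:7]=[N+:6]=[N-:1])c1` the chain is three nitrogens in a row: N7 carries the benzene ring, N6 is the middle atom with the formal plus charge, and N1 is the terminal atom with the formal minus charge. The cyano group sits on that benzene ring, meta to the chain. In `[CH2:4]=[CH:9]C(=O)C(F)(F)F` the double bond joins C4, a methylene end, to C9, which carries one hydrogen and the carbonyl group. The trifluoromethyl group stands on the other side of that carbonyl carbon.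

Now the right side, `N#Cc1cccc([N:7]2[N:6]=[N:1][CH2:4][C@@H:9]2C(=O)C(F)(F)F)c1`. Two bonds form, N7-C9 and N1-C4, and these close the ring. C9-C4 drops to a single bond. N7-N6 drops to a single bond. N6-N1 is drawn double on both sides. N7, the nitrogen with the benzene ring, ends up bonded to C9, the carbon with the carbonyl group; the terminal N1 ends up bonded to C4. The formal charges of the chain are gone on this side.

From here on the numbers come from the calculation. What follows is electronic energy at B3LYP-D3(BJ)/def2-SVP in the gas phase, with each barrier counted from the complex of the two partners, wherever nothing else is named. The bond orders are of Wiberg's kind, in the IAO basis and the charges are IAO charges.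

The pairs to watch along the path are N7 with C9 and N1 with C4. 3% into the stretch of the path in which the bonds change, the electronic energy at B3LYP-D3(BJ)/def2-SVP in the gas phase stands at 7.1 kcal/mol above the complex of the two partners; N7-C9 is 2.58 Å long (bond order 0.05), N1-C4 is 2.53 Å long (0.07).

Where does the transition state lie? The transition state comes at 46% of the stretch of the path in which the bonds change.

How high does it stand? The calculation gives a barrier of 17.7 kcal/mol above the complex of the two partners, in electronic energy at B3LYP-D3(BJ)/def2-SVP in the gas phase. Beside it goes a barrier of 22.2 kcal/mol above the complex of the two partners, in electronic energy at ωB97M-V/def2-TZVP//B3LYP-D3(BJ)/def2-SVP in the gas phase.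

How far have the two forming bonds come at the transition state? The two forming bonds have made 39% of their change in bond order at the transition state, on average: by that measure (under 40% early, over 60% late) it is early; where it lies on the way, in per cent of the stretch, is another measure. The path has a single stage.

Now N7-C9 and N1-C4 again, on the product side of the transition state. 76% into the stretch of the path in which the bonds change, the electronic energy at B3LYP-D3(BJ)/def2-SVP in the gas phase stands at 7.2 kcal/mol above the complex of the two partners; N7-C9 is 1.91 Å long (bond order 0.62), N1-C4 is 1.57 Å long (0.89).

The path goes on beyond the point at 76% of that stretch: the energy there is still 22.6 kcal/mol above the minimum at the product end of the path. For the step as a whole the calculation finds a reaction energy that comes to -15.4 kcal/mol between the minima at the two ends of the path, in electronic energy at B3LYP-D3(BJ)/def2-SVP in the gas phase.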